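`[H]/N=[C:5](/[N:2](N)[CH:8]=C)[NH:7]C`

Read the drawing outward from C5: this is the central carbon of a guanidine, bonded to three nitrogens, with a vinyl group on N2 and a methyl group on N7, and the reaction as drawn is `[H]/N=[C:5](/[N:2](N)[CH:8]=C)[NH:7]C>>C=[CH:8][NH:7]C.N=[C:5]=[N:2]N`. In this step, as in every member of its class, a carbon-nitrogen bond forms, two carbon-nitrogen bonds break and a carbon-nitrogen single bond becomes a double bond; the members are steps that start from one molecule, all from a public data set and recomputed here. In the steps of one class the same bonds change and the same ones share an atom; the members have at most 10 non-hydrogen atoms. In the reactant `[H]/N=[C:5](\[NH:7]C)[N:2](N)[CH:8]=C`, C5 carries a doubly bonded imine nitrogen with one hydrogen, and single bonds to N2 and N7. N2 has no hydrogen: besides C5 it bears an amino group and the vinyl group, attached through C8. C8 carries one hydrogen and is double-bonded to a terminal methylene carbon. N7 bears one hydrogen and the methyl group. The vinyl group passes from one nitrogen to the other: the N2-C8 bond breaks and the N7-C8 bond forms. In the same step the N7-C5 bond breaks and N2-C5 rises to a double bond. At the saddle point N2, C5, N7 and C8 form a ring of four atoms. One molecule gives two. In the vinylamine `C=[CH:8][NH:7]C`, N7 now bears the vinyl group through the new bond to C8. In the carbodiimide `N=[C:5]=[N:2]N`, C5 now bears two double bonds to nitrogen, one of them to N2 with its amino group. Counted from the minimum at the reactant end of the path: electronic energies, gas phase, geometries from B3LYP-D3(BJ)/def2-SVP throughout. Between M06-2X/def2-TZVP and ωB97M-V/def2-TZVP this step's barrier moves by -1.2 kcal/mol: from 71.2 kcal/mol to 70.0 kcal/mol. In its class, 162 steps computed alike, the same change comes to -1.2 kcal/mol in the median and to between -1.9 kcal/mol and -0.5 kcal/mol in eight of ten: this step lies inside that span. What to allow for on a next step of this class computed alike: 0.7 kcal/mol around the barrier at M06-2X/def2-TZVP with the class's median added, as in eight of ten or more of these steps. This step's own barriers, 71.2 kcal/mol at M06-2X/def2-TZVP and 70.0 kcal/mol at ωB97M-V/def2-TZVP, differ by 1.2 kcal/mol; once the median is added the distance is 0.0 kcal/mol (the sum: 70.0 kcal/mol): within the allowance. This step belongs to the 162 steps counted.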